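Here is today's case on the board: `CC(=O)[C:1]#[N+:7][O-:9].C[C:3]#[C:2]CO>>CC(=O)[c:1]1[n:7][o:9][c:3](C)[c:2]1CO`. Start with the groups. What sits on C1? An acetyl group, its carbonyl carbon bonded straight to C1, and C1 itself is the carbon end of the nitrile oxide, triple-bonded to N7, which in turn carries O9. As drawn, N7 has a formal positive charge and O9 a formal negative charge, so you have a chain of three atoms with C1 and O9 at its two ends. Now the partner. What sits on the alkyne? C3 bears a methyl group and C2 bears a hydroxymethyl group, whose hydroxyl oxygen stands one carbon away from the triple bond. Neither alkyne carbon carries a hydrogen, so each of them keeps its one substituent in the product.

What has to happen to get there? Compare the two sides atom by atom. The product has a five-membered ring, and you can walk round it: C1, N7, O9, C3, C2 and back to C1. So two new bonds are needed: C1-C2 forms and O9-C3 forms. Which way round do the partners meet? The drawn product tells you: O9 ends on the carbon with the methyl group, and C1 ends on the carbon with the hydroxymethyl group. The acetyl group and the hydroxymethyl group therefore stand on neighbouring ring atoms. Does anything leave? No: every atom of both partners ends up in the one product, and the formal charges on N7 and O9 are gone from the drawing. At the saddle point of this step the reacting atoms form a ring of five atoms. How high is that pass?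

No structure was relaxed in a solvent: each number there rests on single points at the gas-phase geometries and is set against the gas phase; energies are electronic, at B3LYP-D3(BJ)/def2-SVP, the barrier counted from the complex of the two partners; 0.5 kcal/mol or less counts as about the same. The calculation gives a barrier of 14.9 kcal/mol in the gas phase. In the conductor-like model acetonitrile raises the barrier by 1.2 kcal/mol and toluene raises it by 0.6 kcal/mol. In SMD acetonitrile raises the barrier by 1.4 kcal/mol and toluene raises it by 0.7 kcal/mol. The conductor-like model and SMD lie within 0.5 kcal/mol of each other in the barrier, for each solvent. Charges are IAO charges. The labelled atoms are C1, N7 and O9 of the nitrile oxide and C2 and C3 of the alkyne, and at them C1-C2 and O9-C3 form while C1-N7 and C2-C3 pass from triple bonds to bonds of the new ring. The labelled atoms bear 0.23 e less charge, whatever its sign, at the transition state than at the reactant end of the path. In every 100 steps computed alike whose labelled atoms bear over 0.10 e less charge, signs aside, at the transition state, acetonitrile in the conductor-like model lowers the barrier in 31, raises it in 33 and leaves it about the same in 36: this step belongs to the 33 with the higher barrier; in SMD acetonitrile raises this step's barrier.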